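`CC[B:7](CC)[CH2:6]/[CH:9]=[CH:3]/COC>>CC[B:7](CC)[C@@H:3](COC)[CH:9]=[CH2:6]`

`CC[B:7](CC)[CH2:6]/[CH:9]=[CH:3]/OC(F)(F)F>>CC[B:7](CC)[C@@H:3](OC(F)(F)F)[CH:9]=[CH2:6]`

The two reactions shown share their class: either one, taken from left to right as drawn, is a 1,3-borotropic shift of an allylboron compound.

The single change between the two structures is the group on C3: the methoxymethyl member carries a methoxymethyl group there, the trifluoromethoxy member a trifluoromethoxy group. On the left-hand side of each reaction stands an allylboron compound: boron B7, bearing two ethyl groups, is attached to the methylene carbon C6, C6 is joined to C9, and C9 is double-bonded to C3. On the right-hand side stands its isomer, in which B7 is attached to C3 and C6 is a terminal methylene on C9. For both members the bonds change alike. The right-hand side has the B7-C3 bond, which the left-hand side lacks, and the B7-C6 bond is lost. C6-C9 rises to a double bond, and C9-C3 drops to a single bond. The varied group stands directly on C3, an atom whose bonds change, on both sides. In the trifluoromethoxy member, oxygen is the atom bound to C3, and the three fluorines are on the carbon attached to that oxygen. In the methoxymethyl member, a methylene carbon is bound to C3, and that carbon carries the oxygen of a methoxy group.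

Only the medium changes; the reaction energies stay electronic and at B3LYP-D3(BJ)/def2-SVP; structures are not part of the comparison: reactants and products are the gas-phase ones in both media; a reaction energy is, for both members, the difference between the reactant and the product, each at its lowest located minimum, left-hand side subtracted from right-hand side; reaction energies are ranked with their signs, the more negative being the lower, and not ranked at 1.0 kcal/mol or less apart.

In the gas phase, 0.5 kcal/mol is computed as the reaction energy of the methoxymethyl member, 0.5 kcal/mol as that of the trifluoromethoxy member; the two are the same to the tenth: too close to call.

For the reaction energy in a conductor-like polarizable continuum model of acetonitrile the calculation returns 1.0 kcal/mol for the methoxymethyl member and -0.1 kcal/mol for the trifluoromethoxy member: a difference of 1.1 kcal/mol, and the trifluoromethoxy member lies lower.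

The difference, the trifluoromethoxy member's reaction energy less the methoxymethyl member's, is itself a reaction energy: that of a formal exchange, the trifluoromethoxy member's reaction run forwards and the methoxymethyl member's run backwards.

As the medium changes, the methoxymethyl member's reaction energy shifts by +0.5 kcal/mol, the trifluoromethoxy member's by -0.6 kcal/mol; the difference was 0.0 kcal/mol and becomes -1.1 kcal/mol: a change of 1.1 kcal/mol.

For 88 pairs from 89 reactions of the class, 0.4 kcal/mol is the median size of a difference's change, 0.3 kcal/mol that of a reaction energy's shift; in eight pairs out of ten the change is 0.7 kcal/mol or less; ranking is possible in the gas phase for 69 pairs: in the conductor-like model of acetonitrile the ranking comes out the same in 68, opposite in none, too close to call in 1; this pair was itself counted.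

On a further pair from this class, the difference in the conductor-like model of acetonitrile can be put equal to the one in the gas phase, a rule that is off by 0.7 kcal/mol or less eight times out of ten; of the 69 ranked pairs the ranking survives in 68; single reaction energies are shifted no more than differences in this class: 0.3 kcal/mol against 0.4 kcal/mol in the median; what is measured is the change of medium, not the error of the continuum model.

For this pair the rule is off by 1.1 kcal/mol, a miss outside the 0.7 kcal/mol that covers eight pairs in ten; in the gas phase no lower member can be named, while in the conductor-like model of acetonitrile the trifluoromethoxy member lies lower.

How often such an estimate holds was counted on some computed cases of the class; for further cases it may hold less often.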